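We have two bonds to deal with, and here they are on the board: `c1(C[N:9](C)C)nc2cc(C)c(C)cc2nc1-c1ccccc1.C=C[CH2:1][Br:6]>>c1ccc(cc1)-c1c(nc2c(cc(C)c(c2)C)n1)C[N+:9](C)([CH2:1]C=C)C.[Br-:6]`. N9-C1 forms and C1-Br6 breaks. N9 is the tertiary amine nitrogen of the substrate, bearing two methyl groups and the methylene that links it to the ring system; C1 is the methylene carbon of the allyl bromide, the one that carries Br6. In the product N9 has four bonds to carbon and a formal positive charge, and Br6 stands alone as bromide.

As drawn, the step is a substitution of halide by a tertiary amine.

Let us put our questions on the board. How high is the barrier of this step? In which kind of energy do we quote it? From what do we count it? And how many different numbers does the one saddle point carry?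

We need a convention before any energy: gas-phase electronic energy is meant, counted from the separate molecules, save where noted. The geometries and energies were produced by a neural network potential, OrbMol v2. Here the saddle point shows a barrier of 19.0 kcal/mol above the separate molecules, in electronic energy. A single initial conformer underlies the barrier.

Now we leave the bare electronic energy and go to the next kind that we have in hand, free energy with the low modes treated after Grimme. In this treatment each vibration's entropy lies between that of a harmonic oscillator and that of a free rotor, and the softer the vibration, the closer to the rotor, while zero-point energy and enthalpy stay harmonic. Free energy (low modes treated after Grimme, at 298 K and 1 atm) instead of electronic energy lifts the barrier measured from the separated molecules by 15.1 kcal/mol. The same saddle point now shows a barrier of 34.1 kcal/mol above the separate molecules, in free energy.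

We turn to the other question. From where is the barrier counted, when two partners stand on the board? From the partners' complex the electronic barrier is 7.3 kcal/mol higher than from the separate molecules. The calculation puts the saddle point at a barrier of 26.3 kcal/mol above the two partners' complex, in electronic energy. Next to it we write a barrier of 27.9 kcal/mol above the complex of the two partners, in free energy. The potential mimics ωB97M-V in def2-TZVPD.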